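Look first at what the forecaster had on the table, and at what it lacked. It had the structures, the bonds that change, the level, the medium and the questions asked. Every number of the calculation stayed hidden from it, and you start from the same place.

Here is the step as drawn: `N#Cc1ccc([N:5]=[N+:2]=[N-:3])cc1.C[C:8](C=O)=[CH2:9]>>C[C@:8]1(C=O)[N:3]=[N:2][N:5](c2ccc(C#N)cc2)[CH2:9]1`

The step drawn here, read from left to right, is a 1,3-dipolar cycloaddition of an azide to an alkene.

Partner A is `N#Cc1ccc([N:5]=[N+:2]=[N-:3])cc1`, which bears N2, N3 and N5, and partner B is `[CH2:9]=[C:8](C)C=O`, which bears C8 and C9.

Read the drawing with me. In partner A, N5 bears the aryl ring, N2 stands in the middle of the azide and N3 is the terminal nitrogen. The aryl ring carries a cyano group para to the azide. In partner B, C8 bears the methyl group and the aldehyde group, and C9 is the methylene end. Two bonds form: N5-C9 and N3-C8. C9-C8 drops to a single bond, and so does N5-N2. The product holds a five-membered ring.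

What would the forecaster make of the barrier? The forecaster reasoned that the aldehyde group made the alkene electron-poor. It expected the cyano group to make the azide less nucleophilic. Two such partners should give a weak frontier-orbital match, and that match should push the barrier upward.

What about the two forming bonds? The forecaster reasoned that the methyl and aldehyde groups on C8 would keep N3-C8 the longer of the pair. It expected N5-C9 to be the shorter, because it thought C9 the open electrophilic end of the alkene. Both forming bonds would still stand above their final lengths with the ring partly organised, and the forecaster concluded that the transition state would be central.

Now turn to the calculation, and begin with the ground rules: here the level is ωB97X-D/def2-TZVP//B3LYP-D3(BJ)/def2-SVP in the gas phase, energies are told in electronic energy and a barrier is measured from the separated molecules, save where something else is named.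

How high is the pass? Method by method, with the saddle point and the minima on both sides kept as optimised at B3LYP-D3(BJ)/def2-SVP, the barrier in electronic energy above the separated molecules in the gas phase comes to 13.6 kcal/mol at B3LYP-D3(BJ)/def2-SVP, 17.7 kcal/mol at B3LYP-D3(BJ)/def2-TZVP, 17.6 kcal/mol at M06-2X/6-31G(d), 17.0 kcal/mol at PBE0-D3(BJ)/def2-TZVP and 21.9 kcal/mol at ωB97X-D/def2-TZVP.

The blind forecast of 19.0 kcal/mol for the barrier in electronic energy above the separated molecules at ωB97X-D/def2-TZVP//B3LYP-D3(BJ)/def2-SVP in the gas phase turned out 2.9 kcal/mol too low.

What pays for the climb? Split the saddle point into its two distorted partners, and you can see the bill. The 19.4 kcal/mol of electronic energy to distort partner A, the 9.4 kcal/mol of electronic energy to distort partner B and the electronic interaction energy of -15.2 kcal/mol between them add up to the barrier of 13.6 kcal/mol in electronic energy above the separated molecules at B3LYP-D3(BJ)/def2-SVP in the gas phase.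

Does a surrounding medium change the picture? The barrier, counted from the separated molecules, falls by 1.1 kcal/mol on the way from the gas phase into the SMD (solvation model based on density) continuum model of toluene, at B3LYP-D3(BJ)/def2-SVP, in electronic energy. Ask the same question with a second medium: the barrier, counted from the separated molecules, moves by 0.9 kcal/mol on the way from the gas phase into the SMD (solvation model based on density) continuum model of acetonitrile, at B3LYP-D3(BJ)/def2-SVP, in electronic energy: the two values count as about the same.

And once the ring has closed? The step as a whole comes to a -25.5 kcal/mol reaction energy between the separate, relaxed molecules of the two sides, in electronic energy at ωB97X-D/def2-TZVP//B3LYP-D3(BJ)/def2-SVP in the gas phase.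

What happens between the two ends? Along the path the bonds change in one stage, and the saddle point carries a single imaginary frequency of 358i cm-1.

Now step onto the saddle point itself. The optimised structure has N5-C9 measuring 2.08 Å at the transition state.

The forecast of 2.10 Å for N5-C9 turned out 0.02 Å too long, which counts as a hit.

Turn to the second forming bond, where the calculation finds N3-C8 measuring 2.25 Å.

The forecast of 2.35 Å for N3-C8 turned out 0.10 Å too long, which counts as a hit.

Where do these two bonds end up? The path closes with N5-C9 measuring 1.46 Å at the product end of the path and N3-C8 measuring 1.50 Å.

Next, leave the lengths and move to the electrons. For this part, by bond order is meant the Wiberg bond order in the IAO basis, by charge the IAO charge, at B3LYP-D3(BJ)/def2-SVP.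

How far have the bonds come? The two new bonds stand at an N5-C9 bond order of 0.37 at the transition state and an N3-C8 bond order of 0.29. The bonds of the two partners show a C9-C8 bond order of 1.47, an N5-N2 bond order of 1.38 and an N2-N3 bond order of 2.13.

N5-C9 has made 38% of its change in bond order, and N3-C8 has made 30% of its change in bond order.

On average the two forming bonds stand at 34% of their change in bond order.

As for the look of the saddle point as a whole, the blind forecast that the transition state would be central does not hold: the transition state is early.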